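One bond has to be made and one broken in `c1c(cc(OC)c(c1OC)OC)-c1nnn(c1)-c1c(F)c(cc([c:5]1[O-:2])F)F.[CH3:9][Cl:7]>>c1(c(F)c(cc([c:5]1[O:2][CH3:9])F)F)-n1nnc(-c2cc(c(OC)c(c2)OC)OC)c1.[Cl-:7]`: O2-C9 forms and C9-Cl7 breaks. As drawn, the step is a halide displacement at carbon by an aryloxide. In the reactants O2 carries the negative charge and is bonded to the ring carbon C5, and C9 is the methyl carbon bonded to Cl7; in the products O2 is bonded to both C5 and C9, and Cl7 stands alone as chloride. How high is the barrier between these two sides? To which kind of energy does that number belong, and from where is it counted?

For the numbers, barriers start from the separated molecules, as gas-phase electronic energy, save where noted. Both energies and geometries were produced by OrbMol v2 (a neural network potential). The calculation gives the step a 9.2 kcal/mol barrier in electronic energy above the separated molecules. One initial conformer lies behind the barrier.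

What becomes of this number when the kind of energy changes? The treatment of low modes after Grimme gives each vibration an entropy between that of a harmonic oscillator and that of a free rotor, the softer the vibration the closer to the rotor, and zero-point energy and enthalpy stay harmonic. The barrier from the separated molecules goes up by 12.7 kcal/mol when free energy (low modes after Grimme, 298 K, 1 atm) takes the place of electronic energy. The step then carries a 21.9 kcal/mol barrier in free energy above the separated molecules.

From where is the barrier counted: from the two molecules apart, or from the pair that they form? Counting from the complex of the two partners instead of the separated molecules adds 9.3 kcal/mol to the electronic barrier. On that second count this step has an 18.5 kcal/mol barrier in electronic energy above the partners' complex. Beside it stands a 20.9 kcal/mol barrier in free energy above the two partners' complex. The potential was built to copy ωB97M-V/def2-TZVPD.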